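Question: how high is the barrier of the ring closure `FC(F)(F)O/[CH:8]=[CH:3]/COC/[CH:4]=[CH:6]/[CH:1]=[CH2:5]>>FC(F)(F)O[C@H:8]1[CH2:5][CH:1]=[CH:6][C@H:4]2COC[C@@H:3]21`, and what does that number depend on?

Read the structures first. C8 carries the trifluoromethoxy group and is doubly bonded to C3. C3 is joined through a methylene, an ether oxygen and a further methylene to C4, the inner end of the butadiene unit that runs over C6 and C1 to the methylene end C5. In the product C5-C8 forms and C4-C3 forms, so a cyclohexene arises with a tetrahydrofuran ring fused to it. C1-C6 rises to a double bond, while C1-C5, C4-C6 and C3-C8 drop to single bonds. The transition state treated here has the trans shape.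

The forecaster reasoned that diene and alkene are poorly matched partners, because the trifluoromethyl group should take away what the oxygen could offer. It therefore expected a barrier like that of an unactivated cycloaddition. The trans arrangement with its short tether should add some cost, which the forecaster thought would be softened by the flexible chain. For the reaction energy the forecaster reasoned that trading two pi bonds for two sigma bonds should release much energy. It expected the trans ring fusion to take back a part of this gain, and the lost conjugation of the oxygen with the double bond should take back a little as well.

Now the convention: energies are given in electronic energy at ωB97M-V/def2-TZVP//B3LYP-D3(BJ)/def2-SVP in the gas phase, unless something else is named, and a barrier is counted from the reactant at its lowest located minimum. For the saddle point the calculation gives a barrier of 32.4 kcal/mol in electronic energy above the reactant at its lowest located minimum at ωB97M-V/def2-TZVP//B3LYP-D3(BJ)/def2-SVP in the gas phase. On the height of the climb, the blind forecast of 26.0 kcal/mol for the barrier in electronic energy above the reactant at its lowest located minimum at ωB97M-V/def2-TZVP//B3LYP-D3(BJ)/def2-SVP in the gas phase lies 6.4 kcal/mol under the calculated value. The product side comes out with a -38.5 kcal/mol reaction energy in electronic energy between the separate, relaxed molecules of the two sides at ωB97M-V/def2-TZVP//B3LYP-D3(BJ)/def2-SVP in the gas phase. The blind forecast of -34.0 kcal/mol for the reaction energy in electronic energy between the separate, relaxed molecules of the two sides at ωB97M-V/def2-TZVP//B3LYP-D3(BJ)/def2-SVP in the gas phase lies 4.5 kcal/mol over the calculated value.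

The kind of energy comes next. Zero-point energy is the vibrational energy that a molecule keeps even in its lowest vibrational state. With it included one finds a barrier of 33.2 kcal/mol in electronic energy with zero-point energy above the reactant at its lowest located minimum at ωB97M-V/def2-TZVP//B3LYP-D3(BJ)/def2-SVP in the gas phase. The thermal terms lead to a barrier of 31.8 kcal/mol in enthalpy above the reactant at its lowest located minimum at ωB97M-V/def2-TZVP//B3LYP-D3(BJ)/def2-SVP in the gas phase. The harmonic treatment yields a barrier of 37.6 kcal/mol in free energy (harmonic, 1 atm) above the reactant at its lowest located minimum at ωB97M-V/def2-TZVP//B3LYP-D3(BJ)/def2-SVP in the gas phase. As to the low modes, going from electronic energy to free energy (low modes after Grimme, 1 atm) at B3LYP-D3(BJ)/def2-SVP in the gas phase raises the barrier, counted from the reactant at its lowest located minimum, by 3.5 kcal/mol.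

Then the level of theory: keeping the structures of the saddle point and of the minima on both sides as B3LYP-D3(BJ)/def2-SVP gave them, the barrier in electronic energy above the reactant at its lowest located minimum in the gas phase is 27.7 kcal/mol at B3LYP-D3(BJ)/def2-SVP, 32.3 kcal/mol at M06-2X/def2-TZVP, 27.6 kcal/mol at PBE0-D3(BJ)/def2-TZVP, 34.0 kcal/mol at ωB97X-D/def2-TZVP and 32.4 kcal/mol at ωB97M-V/def2-TZVP. Against the level of the geometry, in electronic energy in the gas phase, the change from B3LYP-D3(BJ)/def2-SVP to ωB97X-D/def2-TZVP//B3LYP-D3(BJ)/def2-SVP raises the barrier, counted from the reactant at its lowest located minimum, by 6.3 kcal/mol, and in electronic energy in the gas phase, the change from B3LYP-D3(BJ)/def2-SVP to PBE0-D3(BJ)/def2-TZVP//B3LYP-D3(BJ)/def2-SVP moves the barrier, counted from the reactant at its lowest located minimum, by 0.1 kcal/mol, which counts as about the same. The value to quote for a rate is a barrier of 35.9 kcal/mol in free energy (low modes after Grimme, 1 M) above the reactant at its lowest located minimum at ωB97M-V/def2-TZVP//B3LYP-D3(BJ)/def2-SVP in the gas phase.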